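The forecaster saw the structures and the bonds that change, while energies, lengths and charges lay outside its view. The step as drawn is `C[SiH:9](C)[CH2:6][C:2](C1CCC1)=[O:4]>>C[SiH:9](C)[O:4][C:2](C1CCC1)=[CH2:6]`. As drawn, from left to right, this step is a 1,3-shift of a silyl group from carbon to oxygen. On the left, Si9 bears two methyl groups and a hydrogen and is bonded to the methylene carbon C6. C6 is joined to the carbonyl carbon C2, and C2 carries O4 and a cyclobutyl ring. On the right, Si9 is bonded to O4, and C6 has become a terminal methylene group on C2. Si9-O4 forms and Si9-C6 breaks. In the same step, C6-C2 rises to a double bond and C2-O4 drops to a single bond.

The forecaster pictured Si9 bridging C6 and O4 at the transition state, with silicon expanding its coordination. It reasoned that silicon should tolerate such bridging well. That tolerance was thought to temper the barrier. The forecaster argued that a shift through a small ring would still cost energy. The hydrogen that takes the place of a third methyl group on Si9 was thought to make the approach to O4 slightly easier. The forecaster judged that the cyclobutyl ring on C2 should leave the character of the step unchanged. The forecaster concluded with one figure for the barrier from these points. For the geometry, the forecaster expected Si9-C6 to be stretched beyond its normal length at the transition state. It expected Si9-O4 to be fairly short already, since silicon-oxygen contacts should be short and silicon should expand its coordination readily. The forecaster guessed a figure for each of these two distances. It expected both bonds to stand roughly midway between made and broken, with the energy released pulling slightly toward the reactant side. The forecaster concluded that the transition state should be central.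

The energies come first. Unless something else is named, an energy here is an electronic energy at ωB97M-V/def2-TZVP on geometries from B3LYP-D3(BJ)/def2-SVP in the gas phase, and a barrier is counted from the reactant at its lowest located minimum. The two sides of the step are separated by a -9.5 kcal/mol reaction energy in electronic energy between the separate, relaxed molecules of the two sides at ωB97M-V/def2-TZVP//B3LYP-D3(BJ)/def2-SVP in the gas phase. The climb between them comes out as a barrier of 30.6 kcal/mol in electronic energy above the reactant at its lowest located minimum at ωB97M-V/def2-TZVP//B3LYP-D3(BJ)/def2-SVP in the gas phase. The blind forecast of 36.0 kcal/mol for the barrier in electronic energy above the reactant at its lowest located minimum at ωB97M-V/def2-TZVP//B3LYP-D3(BJ)/def2-SVP in the gas phase was 5.4 kcal/mol too high.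

The saddle point itself has a single imaginary frequency of 430i cm-1. The path runs in one stage. In that mode, the two bonds at silicon share the motion unequally in the calculation. Si9-O4 makes up 30% of the stretching of the two forming and breaking bonds in the imaginary mode, and Si9-C6 makes up 70% of the stretching of the two forming and breaking bonds in the imaginary mode.

The breaking bond starts from an Si9-C6 distance of 1.91 Å at the reactant end of the path and reaches an Si9-C6 distance of 2.28 Å at the transition state. The forecast of 2.25 Å for Si9-C6 was 0.03 Å too short, which counts as a hit. On the oxygen side, the product has an Si9-O4 distance of 1.69 Å at the product end of the path, and the optimised saddle point has an Si9-O4 distance of 1.97 Å at the transition state. The forecast of 1.95 Å for Si9-O4 was 0.02 Å too short, which counts as a hit.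

The remaining question is how far each bond has come, and that needs a measure. Bond orders are Wiberg bond orders in the IAO basis and charges are IAO charges, at B3LYP-D3(BJ)/def2-SVP. At the saddle point the calculation places Si9-O4 with a bond order of 0.42 at the transition state and Si9-C6 with a bond order of 0.38. The carbon-carbon and carbon-oxygen links of the backbone stand at C6-C2 with a bond order of 1.38 and C2-O4 with a bond order of 1.35. The charges come next, each atom at both points. Silicon has Si9 with a charge of 0.97 e at the reactant end of the path and Si9 with a charge of 1.06 e at the transition state. The oxygen has O4 with a charge of -0.43 e at the reactant end of the path and O4 with a charge of -0.52 e at the transition state. The methylene carbon has C6 with a charge of -0.57 e at the reactant end of the path and C6 with a charge of -0.52 e at the transition state. Progress along the path can now be stated. Si9-O4 has covered 54% of the way to its product bond order, and Si9-C6 has covered 55% of the way to its product bond order. On average the two forming and breaking bonds stand at 55% of their change in bond order. At the transition state, Si9-C6 and Si9-O4 are about equally far along. The blind forecast that the transition state would be central holds: the transition state is central.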